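Read off the drawing `N#Cc1ccc(-c2cccc([C:6]3=[CH:9][C:8](=[O:4])[C:7](=[O:5])[O:3]3)c2)cc1>>N#Cc1ccc(-c2cccc([C:6]([CH:9]=[C:8]=[O:4])=[O:3])c2)cc1.[C-:7]#[O+:5]`, which groups sit on or next to the reacting atoms? C6 carries an aryl group: a benzene ring joined to C6, which holds at its meta position a second benzene ring, and that second ring has a cyano group para to the bond between the two rings. C9 carries one hydrogen and stands doubly bonded to C6. C8 carries the carbonyl oxygen O4, C7 carries the carbonyl oxygen O5, and these two carbonyl carbons are bonded to one another. O3 joins C7 to C6, so C6, C9, C8, C7 and O3 close a ring of five atoms.

The step drawn here, read from left to right, is a loss of carbon monoxide from a furan-2,3-dione to an alpha-oxoketene.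

What stands on each side of the arrow? On the left stands one molecule, `N#Cc1ccc(-c2cccc([C:6]3=[CH:9][C:8](=[O:4])[C:7](=[O:5])[O:3]3)c2)cc1`, the dione with its aryl group on C6. On the right stand two: `N#Cc1ccc(-c2cccc([C:6](=[O:3])[CH:9]=[C:8]=[O:4])c2)cc1`, the alpha-oxoketene, and `[C-]#[O+]`, carbon monoxide. The aryl group stays on C6, drawn alike on both sides.

Which bonds break? O3-C7 breaks, and C7-C8 breaks. Both are bonds of C7, so C7 leaves the ring and takes O5 with it. No bond forms between atoms that were unbonded in the drawing.

What happens to the bonds that remain? O3 stays on C6, and O3-C6 rises to a double bond, which gives the ketone carbonyl on the aryl group. C9-C6 drops to a single bond. C8-C9 rises to a double bond, and C8 now stands between C9 and O4 with a double bond to each: this is the ketene unit. C8-O4 is drawn double on both sides of the arrow. C7-O5 is drawn double on the left and triple on the right, with a formal negative charge on C7 and a formal positive charge on O5.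

One question remains: how high does the saddle point of this step stand, and how far have O3-C7 and C7-C8 come there? The path has been traced from that saddle point down to both ends, to the dione on one side and to the two products on the other.

A bond's progress is the share made of its change in Wiberg bond order from end to end of the path; the energies, electronic, in the gas phase, at B3LYP-D3(BJ)/def2-SVP, count from the minimum at the reactant end of the path. 28.0 kcal/mol up to the saddle point, +18.7 kcal/mol from end to end of the path. The saddle point in numbers: O3-C7 2.07 Å (bond order 0.25) and C7-C8 2.07 Å (bond order 0.36).

At the saddle point the two breaking bonds have come 67% of their way on the mean; its class, 158 steps computed alike, has a median of 69%, with eight of ten from 65% to 74%: this step lies inside that span. These steps split at their median reaction energy, +18.8 kcal/mol: the less uphill half has its saddle points at a median of 67%, the other half at 72%: in this class the bonds have come less far at the saddle points of the less uphill steps; this step is of the less uphill half. Beside two other classes computed alike, from the most downhill on, each with its median reaction energy and the median of how far the bonds have come at its saddle points: a diimide reduction of an alkyne, 67 steps: -89.5 kcal/mol, 15%; a 4 pi electrocyclic ring closure of a pentadienyl cation, 43 steps: -19.5 kcal/mol, 29%; this step's class, 158 steps: +18.8 kcal/mol, 69%. In 78 of every 100 steps of this step's class the bond that stands in O3-C7's place is further along at the saddle point than the one in C7-C8's, in 0 the other way round; in 22 the two are level or no call can be made; in this step O3-C7 is the further along. In this step's class the bonds have come within 5 points of the class's median in eight of ten or more of the steps: so much to allow for on a next step of the class; less far the less uphill that next step is.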